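`CC[C:6]1([Se@:9](C)=[O:5])CCCC[CH2:3]1`

Three bonds are at stake, H3-O5, H3-C3 and C6-Se9, and you can find each of them in the reaction as drawn: `CC[C:6]1([Se@:9](C)=[O:5])CCCC[CH2:3]1>>CC[C:6]1=[CH:3]CCCC1.C[Se:9][OH:5]`. As drawn, from left to right, this step is a selenoxide syn elimination.

What do you have on the left? A single molecule built on a saturated six-membered carbon ring. Its ring atom C6 bears no hydrogen: it carries an ethyl group, the selenium atom Se9 and two ring carbons. Se9 carries a methyl group and is double-bonded to the oxygen O5, and it is drawn as a stereocentre. Next to C6 in the ring stands C3, a methylene carbon, and one of its two hydrogens is named H3. Which atom takes H3? O5 does, in the new H3-O5 bond, while the H3-C3 bond breaks. The C6-Se9 bond breaks in the same step. What do you get on the right? Two molecules. In the ring, C3-C6 rises to a double bond, with the ethyl group on C6 and one hydrogen on C3. In the other molecule, selenium bears the methyl group and a single bond to O5, and O5 bears the former H3.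

Counted from the reactant at its lowest located minimum: electronic energies, gas phase, geometries from B3LYP-D3(BJ)/def2-SVP throughout. 18.3 kcal/mol at B3LYP-D3(BJ)/def2-SVP, 21.6 kcal/mol at B3LYP-D3(BJ)/def2-TZVP: this step's barrier moves by +3.3 kcal/mol between the two. The moves of 151 steps computed alike in its class have the median +2.6 kcal/mol; eight of ten of those steps lie between +1.6 kcal/mol and +3.2 kcal/mol: this step lies over the upper end of that span. The barrier at B3LYP-D3(BJ)/def2-TZVP of a next step computed alike is estimated by its barrier at B3LYP-D3(BJ)/def2-SVP with the class's median added, give or take 1.0 kcal/mol: among the steps counted the allowance covered eight of ten or more. By themselves this step's two barriers differ by 3.3 kcal/mol; with the median added the sum reads 20.9 kcal/mol and misses by 0.7 kcal/mol: within the allowance; the allowance is the greater distance from the median to an end of the span, so a step past the end nearer the median may still lie within it. The 151 steps counted include this step.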